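`C[N@@+:6]1(NN)[CH-:8][C@@H:2]1O`

Which groups sit at the reacting atoms? N6 carries a methyl group and a hydrazinyl chain, C2 carries a hydroxyl group and one hydrogen, and C8 carries one hydrogen. The step as drawn is `C[N@@+:6]1(NN)[CH-:8][C@@H:2]1O>>C[N:6](NN)/[CH:8]=[CH:2]\O`. The bonds that change in this step: a carbon-nitrogen bond breaks and a carbon-carbon single bond becomes a double bond; the members of its class, steps that start from one molecule, drawn from a public data set and recomputed here, share this pattern. In the steps of one class the same bonds change and the same ones share an atom; the members have at most 10 non-hydrogen atoms.

What kind of molecule is the reactant? It is neutral overall and built on a three-membered ring of one nitrogen and two carbons. The ring atoms are N6, C8 and C2, with a formal positive charge on N6 and a formal negative charge on C8.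

Which bonds change, and between which atoms? N6-C2 breaks, and the ring opens. C8-C2 rises to a double bond.

What is new in the product, `C[N:6](/[CH:8]=[CH:2]\O)NN`? It is an open chain with a double bond between C8 and C2, and both formal charges are gone. N6 is now a neutral nitrogen bound to C8 alone among the two carbons. On the double bond, C8 bears N6 and one hydrogen, while C2 bears the hydroxyl group and one hydrogen.

Counted from the minimum at the reactant end of the path: electronic energies, gas phase, geometries from B3LYP-D3(BJ)/def2-SVP throughout.

-2.4 kcal/mol: by so much this step's barrier moves from M06-2X/def2-TZVP, 13.9 kcal/mol, to ωB97M-V/def2-TZVP, 11.5 kcal/mol. That move has a median of -0.9 kcal/mol in its class (87 steps computed alike) and runs from -1.5 kcal/mol to -0.3 kcal/mol in eight of ten: this step lies under the lower end of that span. Take the barrier at M06-2X/def2-TZVP of a next step computed alike and add the median of its class; the barrier at ωB97M-V/def2-TZVP should lie within 0.6 kcal/mol of that: it held in eight of ten or more of these steps. On this step itself the barrier at M06-2X/def2-TZVP lies 2.4 kcal/mol from the one at ωB97M-V/def2-TZVP; the median added brings it to 13.0 kcal/mol, 1.5 kcal/mol away: outside the allowance. This step is one of the 87 steps counted.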